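`[N-:4]=[N+:5]=[O:6].COc1ccc([C:1]#[CH:7])cc1`

Student: Which bonds change when nitrous oxide meets this alkyne, and how do I correct the energy of such a step?

Tutor: Begin at the reacting atoms as drawn, where the alkyne carries a para-methoxyphenyl group on C1 and a hydrogen on C7, and nitrous oxide has its terminal nitrogen N4, its central nitrogen N5 and its oxygen O6: `[N-:4]=[N+:5]=[O:6].COc1ccc([C:1]#[CH:7])cc1>>COc1ccc(-[c:1]2[n:4][n:5][o:6][cH:7]2)cc1`. As drawn, from left to right, this step is a 1,3-dipolar cycloaddition of nitrous oxide to an alkyne.

On the left stand two molecules. Nitrous oxide is a chain of three atoms, drawn with a negative charge on N4, a positive charge on N5, and double bonds N5-N4 and O6-N5. The alkyne joins C1 to C7 by a triple bond. On the right stands one molecule, with a ring of five atoms: C1, N4, N5, O6 and C7. Two bonds are new there: O6-C7 forms between the oxygen end of nitrous oxide and the terminal alkyne carbon, and N4-C1 forms between its nitrogen end and the internal alkyne carbon. No connection between labelled atoms is gone. The triple bond C7-C1 and the double bonds O6-N5 and N5-N4 of the left side each end up as a bond of the ring, and the formal charges on N4 and N5 are gone.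

A single level serves throughout, B3LYP-D3(BJ)/def2-SVP in the gas phase, for geometries and harmonic frequencies too; throughout this class two molecules become one; both reaction energies are taken between the separate, relaxed molecules of the two sides, the reactant side's energy being taken off the product side's. For this step the calculation gives a reaction energy of -44.5 kcal/mol in electronic energy and of -40.9 kcal/mol with zero-point energy: its correction is +3.6 kcal/mol. Zero-point energy is what vibrations hold even at absolute zero, and the correction is its change from the reactant side to the product side; one molecule made from two has more vibrations than the two had together. Over all 30,156 computed steps in which two molecules become one, whatever their class, none larger than 28 non-hydrogen atoms, the median correction is +4.5 kcal/mol, four in five from +3.4 kcal/mol to +5.6 kcal/mol; a step of an unknown class can go by the rule by the count of molecules: add 4.5 kcal/mol to its electronic reaction energy, with a margin of 1.1 kcal/mol. That margin comes from the classes counted, most of them cycloadditions, and holds less often outside them. Within the class, over 119 counted steps, the correction has its median at +3.6 kcal/mol; +3.3 kcal/mol to +3.8 kcal/mol holds four of five; the step told here stands inside that range. The class's rule gives a further step's reaction energy with zero-point energy as its electronic reaction energy plus 3.6 kcal/mol, and its margin is 0.3 kcal/mol (how far that range reaches from its median: at least four in five of the counted steps stay within that margin); such a margin covers the correction alone and says nothing of how accurate either reaction energy is. For this step the count of molecules alone leads to -40.0 kcal/mol, the calculation to -40.9 kcal/mol: a gap of 0.9 kcal/mol, inside the count's margin of 1.1 kcal/mol. The class's rule on this step: -44.5 kcal/mol plus 3.6 kcal/mol gives -40.9 kcal/mol, which is the computed value to the tenth; of the two the class's rule lands nearer.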